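`C[C:7](=O)[CH2:6]/[CH:3]=[N:1]/O`

A ring of four reacting atoms, N1, C3, C6 and C7, stands at the saddle point of the step `C[C:7](=O)[CH2:6]/[CH:3]=[N:1]/O>>C[C:7](=O)[N:1](O)[CH:3]=[CH2:6]`. A carbon-nitrogen bond forms, a carbon-carbon bond breaks, a carbon-carbon single bond becomes a double bond and a carbon-nitrogen double bond becomes a single bond: this step and the other members of its class, steps that start from one molecule, taken from a public data set and computed anew, share this pattern of bonds. For the class it counts which bonds change and which of them share an atom, nothing else in the molecule; no member has more than 10 non-hydrogen atoms. The reactant is an open chain of four carbon atoms with a ketone towards one end and an oxime at the other. C7 is the ketone carbon: it bears a methyl group and the carbonyl oxygen, and its third bond goes to the methylene carbon C6, which bears two hydrogens. C6 is bonded to C3, a carbon with one hydrogen and a double bond to N1. N1 bears a hydroxyl group and has no bond to C7 in the reactant. In the step, C7-N1 forms and C6-C7 breaks, and the acetyl unit, C7 with its methyl group and carbonyl oxygen, is bonded to N1 in place of C6. C6-C3 rises to a double bond, and C3-N1 drops to a single bond. The product has an amide at N1, which now bears C7, C3 and the hydroxyl oxygen, and a vinyl group on N1 with C6 as its terminal methylene carbon. B3LYP-D3(BJ)/def2-SVP, gas phase, for energies, geometries and harmonic frequencies alike; in this class one molecule passes through the saddle point, and both barriers count from the minimum at the reactant end of the path. At absolute zero the vibrations still hold energy, the zero-point energy; its change up to the saddle point corrects the electronic barrier. This step's barrier is 57.7 kcal/mol in electronic energy and 55.8 kcal/mol with zero-point energy: a correction of -1.9 kcal/mol. Over 281 counted steps of the class: a median correction of -2.1 kcal/mol, -3.2 kcal/mol to -1.4 kcal/mol for four in five; this step's correction lies inside that range. For a further step of the class: its electronic barrier less 2.1 kcal/mol, margin 1.1 kcal/mol: enough in at least four of five counted steps. What the median correction gives here, 55.6 kcal/mol, misses the computed 55.8 kcal/mol by 0.2 kcal/mol: inside the margin.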